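Look at this reaction with me: `c1([N:3]([CH2:2])C)nc(Cl)nc(Nc2cccc(c2C)C)n1.O(C)C([CH:9]=[CH2:8])=O>>n1c([N:3]([CH2:2][CH2:8][CH:9]C(OC)=O)C)nc(nc1Nc1cccc(c1C)C)Cl`.

On seeing these structures the forecaster thought that the lone pair on N3 would donate into the singly occupied orbital at C2 and make that radical nucleophilic. The drawing shows an addition of a carbon radical to an alkene that bears an acceptor group.

You need the labels before going further. C2 is the methylene carbon on N3, C8 is the terminal alkene carbon of the methyl acrylate, and C9 is the alkene carbon that bears the ester group. The new bond is C2-C8.

What about the chlorotriazine ring on N3? The forecaster reasoned that the same lone pair should also be delocalised into that electron-deficient ring. That would leave the radical less nucleophilic and less stabilised, and the polar match with the acrylate should be real but moderate.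

How far apart should C2 and C8 stand at the transition state? The forecaster expected strongly exothermic attack at C8, with a pi bond exchanged for a sigma bond and the new radical at C9 spread onto the ester group. The transition state should therefore be early, with a long forming bond.

And how high should the barrier be? The forecaster pictured the acrylate bound by weak contacts to the triazine ring and its amino hydrogen. Some of those contacts should weaken at the saddle point, and the forecaster reasoned that this binding would add to the barrier.

Now you can set all this beside the calculation. Structures and energies come from OrbMol v2 (a neural network potential). The scale is gas-phase electronic energy, from the complex of the two partners.

What does the transition state look like? The saddle point shows C2-C8 of length 2.28 Å in the transition structure. The forecast of 2.31 Å for C2-C8 ended up 0.03 Å too long. In the product, the new bond has C2-C8 of length 1.55 Å at the product end of the path.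

C8-C9 drops to a single bond in the product. Across the three structures you see a C8-C9 distance of 1.32 Å at the path's reactant end, a C8-C9 distance of 1.36 Å at the saddle and a C8-C9 distance of 1.48 Å in the path's last minimum.

Then look at N3-C2, drawn single on both sides. Here you find an N3-C2 distance of 1.37 Å at the path's reactant end, an N3-C2 distance of 1.37 Å at the transition state and an N3-C2 distance of 1.45 Å at the path's end.

What about the energies? For the whole step you get a reaction energy that comes to -19.9 kcal/mol from one end of the path to the other. And the climb to the saddle point? The calculation gives a 7.1 kcal/mol barrier. The blind forecast of 9.0 kcal/mol for the barrier turned out 1.9 kcal/mol too high. One conformer and arrangement of the partners was followed, and a lower one may exist. The potential stands in for ωB97M-V/def2-TZVPD. The drawing leaves out a hydrogen bond from a hydrogen on nitrogen of the substrate to a carbonyl oxygen of the methyl acrylate, present at the start.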